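The 4-methoxyphenyl member: `[CH:7]#[CH:5].COc1ccc([S:4][OH:6])cc1>>COc1ccc([S@:4]([CH:5]=[CH2:7])=[O:6])cc1`. The cyclobutyl member: `[CH:7]#[CH:5].C1CC([S:4][OH:6])C1>>C1CC([S@:4]([CH:5]=[CH2:7])=[O:6])C1`.

The pair shown is made of two reactions of a single class: from left to right as drawn, a syn addition of a sulfenic acid to an alkyne over five centres, giving the vinyl sulfoxide each time.

The single change between the two structures is the group on S4: a 4-methoxyphenyl group in the 4-methoxyphenyl member, a cyclobutyl group in the cyclobutyl member. On the left-hand side of each reaction stand two molecules: ethyne, with C5 and C7 joined by a triple bond, and a sulfenic acid, in which S4 carries the group and O6, and O6 carries H6. On the right-hand side stands one molecule, a vinyl sulfoxide, in which S4 carries the group, C5 and O6. In both members, C7-H6 and C5-S4 form and O6-H6 breaks. C7-C5 is a triple bond on the left-hand side and a double bond on the right-hand side; the sulfur-oxygen bond is single on the left-hand side and double on the right-hand side. On each side the group stands directly on S4, an atom whose bonds change. In the 4-methoxyphenyl member, S4 is bonded to a carbon of a six-membered benzene ring, and the methoxy group stands at the ring position opposite that carbon. In the cyclobutyl member, S4 is bonded to a carbon of a four-membered ring.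

Neither the kind of energy nor the level changes: each number is an electronic reaction energy at B3LYP-D3(BJ)/def2-SVP; right-hand side less left-hand side, taken between the separate, relaxed molecules of the two sides: that is either member's reaction energy; a difference of 1.0 kcal/mol or less is too close to call; above that, the lower reaction energy is the more negative or less positive one; the same structures, those optimised in the gas phase, are used in both media.

In the gas phase, -27.4 kcal/mol is computed as the reaction energy of the 4-methoxyphenyl member, -29.4 kcal/mol as that of the cyclobutyl member: a difference of 2.0 kcal/mol, and the cyclobutyl member lies lower.

The 4-methoxyphenyl member has a reaction energy of -26.5 kcal/mol in a conductor-like polarizable continuum model of toluene, the cyclobutyl member one of -28.5 kcal/mol: the cyclobutyl member is lower in reaction energy by 2.0 kcal/mol.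

On paper, the cyclobutyl member's reaction forwards and the 4-methoxyphenyl member's backwards add up to an exchange, whose energy is the cyclobutyl member's reaction energy less the 4-methoxyphenyl member's.

Putting the conductor-like model of toluene in place of the gas phase shifts the 4-methoxyphenyl member's reaction energy by +0.9 kcal/mol and the cyclobutyl member's by +0.9 kcal/mol: the difference stays at -2.0 kcal/mol, the same to the tenth.

The count for this class covers 217 pairs built from 172 reactions: a reaction energy shifts by 0.5 kcal/mol in the median, a difference by 0.3 kcal/mol (sizes only); eight in ten differences change by 0.5 kcal/mol at most; of 144 pairs with a lower member in the gas phase, that member is still the lower in the conductor-like model of toluene in 137, the other one in none, and the call is too close in 7; this pair is part of that count.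

On a further pair from this class, no correction is applied: the difference in the gas phase is taken over in the conductor-like model of toluene, and eight times out of ten that misses by 0.5 kcal/mol or less; in 137 of the 144 ranked pairs the lower member stays the same; the 0.3 kcal/mol of a difference compares with 0.5 kcal/mol for a reaction energy on its own: larger, though not double; the counts compare one setting with the other and give no verdict on the continuum model.

The rule holds exactly here: the difference is the same to the tenth at both settings; and the cyclobutyl member keeps the lower reaction energy from the gas phase to the conductor-like model of toluene.

How often such an estimate holds was counted on some computed cases of the class; for further cases it may hold less often.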